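`C[SiH:7](C)[CH2:8][C:9](c1ccc(OC(F)(F)F)cc1)=[O:4]>>C[SiH:7](C)[O:4][C:9](c1ccc(OC(F)(F)F)cc1)=[CH2:8]`

`C[SiH:7](C)[CH2:8][C:9](c1ccccc1)=[O:4]>>C[SiH:7](C)[O:4][C:9](c1ccccc1)=[CH2:8]`

Each of the two reactions drawn here, read from left to right, is a 1,3-shift of a silyl group from carbon to oxygen.

The trifluoromethoxy member and the hydrogen member share their reacting framework. In each, the silicon atom Si7 carries two methyl groups and one hydrogen and is bonded to the methylene carbon C8. C8 is bonded in turn to the carbonyl carbon C9, whose oxygen is O4, and C9 also bears a benzene ring. Each reactant is therefore a ketone with a dimethylsilylmethyl group on its carbonyl carbon.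

The same bond changes are drawn for both reactions: Si7-O4 forms and Si7-C8 breaks. C8-C9 rises to a double bond, and C9-O4 drops to a single bond. The methyl groups and the hydrogen on Si7 keep their places in the drawing.

The one group that differs stands on the benzene ring. In the trifluoromethoxy member, the ring carbon para to the attachment of C9 bears a trifluoromethoxy group, joined to the ring through its oxygen atom; in the hydrogen member, that ring carbon bears a hydrogen. This position is neither a reacting atom nor next to one; it stands further off, across the ring from C9.

Each product is a silyl enol ether: C8 is a terminal methylene carbon doubly bonded to C9, and O4 links C9 to Si7.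

The kind of energy and the medium stay the same throughout: electronic energy, in the gas phase; the energies at both levels rest on the geometries optimised at B3LYP-D3(BJ)/def2-SVP; a barrier means, for both members, the height above the reactant at its lowest located minimum; at 1.0 kcal/mol or less a gap counts as too close to call.

At M06-2X/def2-TZVP one finds a barrier of 29.9 kcal/mol for the trifluoromethoxy member and of 28.7 kcal/mol for the hydrogen member; the hydrogen member's is the lower by 1.2 kcal/mol.

The trifluoromethoxy member comes to a barrier of 29.2 kcal/mol at ωB97M-V/def2-TZVP, the hydrogen member to one of 28.1 kcal/mol; the hydrogen member's is the lower by 1.1 kcal/mol.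

With the change of level the trifluoromethoxy member's barrier moves by -0.7 kcal/mol and the hydrogen member's by -0.6 kcal/mol; taken as the hydrogen member's barrier less the trifluoromethoxy member's, the gap is -1.2 kcal/mol at M06-2X/def2-TZVP and -1.1 kcal/mol at ωB97M-V/def2-TZVP, a move of 0.1 kcal/mol.

Across 196 counted pairs of 185 reactions in this class, the sizes of the moves have these medians: 0.6 kcal/mol for a barrier, 0.2 kcal/mol for a gap; for eight of ten gaps the move is 0.5 kcal/mol or less; among the 126 pairs with a called gap at M06-2X/def2-TZVP the order is the same at ωB97M-V/def2-TZVP for 118, the other way round for none and too close to call for 8; this pair is one of those counted.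

When a further pair of the class is taken up, the gap at M06-2X/def2-TZVP stands for the gap at ωB97M-V/def2-TZVP, give or take 0.5 kcal/mol in eight cases of ten; a barrier by itself moves by 0.6 kcal/mol in the median, at least twice as far as a gap (0.2 kcal/mol); these numbers are on the change of level alone, not on how true either level is.

Worked on this pair: a move of 0.1 kcal/mol, within the 0.5 kcal/mol that eight of ten keep; the hydrogen member has the lower barrier at M06-2X/def2-TZVP and at ωB97M-V/def2-TZVP alike: the order holds.

How often such an estimate holds was counted on some computed cases of the class; for further cases it may hold less often.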